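Notes to self on one step. The forecaster had the structures, the list of bonds that change, the level and the medium. Every number of the calculation was hidden from it.

The reaction as drawn: `CO[c:8]1oc(=O)[cH:6][cH:7][cH:3]1.CS[C:1]#[CH:9]>>CO[C@@:8]12OC(=O)[C@@H:6]([CH:7]=[CH:3]1)[CH:9]=[C:1]2SC`.

As drawn, from left to right, this step is a Diels-Alder reaction of a 2-pyrone with an alkyne.

Partner A is `CO[c:8]1[cH:3][cH:7][cH:6]c(=O)o1`, which bears C3, C6, C7 and C8, and partner B is `[CH:9]#[C:1]SC`, which bears C1 and C9.

Reading the drawing first. C8 carries the methoxy group and is bonded to the ring oxygen and to C3. C6 is the ring carbon next to the carbonyl carbon, and C7 joins it to C3. In partner B, C1 carries the methylthio group and C9 is the terminal alkyne carbon. Two bonds form, C6-C9 and C8-C1. In the drawn product C7-C3 rises to a double bond, while C6-C7 and C3-C8 drop to single bonds and C9-C1 drops from a triple to a double bond.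

Now the forecaster's reasoning, starting with the barrier. The forecaster reasoned that both partners were electron-rich. It argued that the methoxy group and the ring oxygen would push density into partner A, and it argued that the methylthio group would do the same for partner B. The frontier orbitals should then be poorly matched. The lactone carbonyl should help somewhat. The forecaster thought that partner A would have to give up a good deal of its cyclic delocalization. It judged an alkyne a poorer partner than an alkene because of its stiff bonds. Bringing two molecules together should also cost a large entropy term. The forecaster concluded that the step would be slow.

On the geometry, the forecaster expected the two forming bonds to differ in length. The forecaster reasoned that C8 would be the less reactive end toward the sulfur-bearing C1, and it expected C8-C1 to be the longer bond. The forecaster pictured C6 as a bare ring carbon and C9 as a terminal carbon, and it expected C6-C9 to be the shorter one. The forecaster pictured the transition state in the middle of the path, with the new bonds only partly developed and partner A not yet puckered into the bicyclic shape.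

Now the saddle point itself. The calculation finds a single imaginary frequency of 473i cm-1, and along the path the bonds change in one stage. Of the stretching of the two forming bonds in the imaginary mode, C6-C9 makes up 60%.

Take the bond to the terminal alkyne carbon: the optimised structure has a C6-C9 distance of 2.08 Å at the transition state. The forecast of 2.15 Å for C6-C9 came out 0.07 Å too long, which counts as a hit.

The bond at the methoxy-bearing carbon comes next, with a C8-C1 distance of 2.37 Å. The forecast of 2.45 Å for C8-C1 came out 0.08 Å too long, which counts as a hit.

For scale, the end of the path has a C6-C9 distance of 1.53 Å at the product end of the path and a C8-C1 distance of 1.55 Å.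

How far have the bonds come? By bond order is meant the Wiberg bond order in the IAO basis, by charge the IAO charge, at B3LYP-D3(BJ)/def2-SVP. The two new contacts carry a bond order of 0.41 for C6-C9 at the transition state and a bond order of 0.25 for C8-C1. Around the old ring the computed structure shows a bond order of 1.51 for C7-C3, a bond order of 1.31 for C6-C7 and a bond order of 1.27 for C3-C8. Partner B still has a bond order of 2.31 for C9-C1. C6-C9 is further along than C8-C1 at the transition state. In terms of progress, C6-C9 stands at 41% of its change in bond order at the transition state, and C8-C1 stands at 26% of its change in bond order. The two forming bonds have made 34% of their change in bond order on average. The blind forecast that the transition state would be central does not hold: the saddle point is early.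

Between the two molecules, partner A has given up 0.12 e of charge at the transition state, and partner B has taken up 0.12 e of charge at the transition state.

Now the energies. The level is ωB97M-V/def2-TZVP//B3LYP-D3(BJ)/def2-SVP in the gas phase and the energies are given in free energy (low modes after Grimme, 1 atm), unless something else is named; a barrier is counted from the separated molecules. For the step as a whole there is a reaction energy in free energy (low modes after Grimme, 1 atm) between the separate, relaxed molecules of the two sides at ωB97M-V/def2-TZVP//B3LYP-D3(BJ)/def2-SVP in the gas phase that comes to -18.1 kcal/mol.

A look at the medium comes next. Going from the gas phase to the SMD (solvation model based on density) continuum model of acetonitrile at B3LYP-D3(BJ)/def2-SVP, in electronic energy, raises the barrier, counted from the separated molecules, by 1.1 kcal/mol. Going from the gas phase to the SMD (solvation model based on density) continuum model of toluene at B3LYP-D3(BJ)/def2-SVP, in electronic energy, moves the barrier, counted from the separated molecules, by 0.6 kcal/mol, which counts as about the same.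

Last, the height of the saddle point across the methods. With the saddle point and the minima on both sides kept as optimised at B3LYP-D3(BJ)/def2-SVP, the barrier in free energy (low modes after Grimme, 1 atm) above the separated molecules in the gas phase comes to 30.4 kcal/mol at B3LYP-D3(BJ)/def2-SVP, 34.1 kcal/mol at B3LYP-D3(BJ)/def2-TZVP, 33.3 kcal/mol at M06-2X/6-311+G(d,p), 35.2 kcal/mol at M06-2X/def2-TZVP and 34.8 kcal/mol at ωB97M-V/def2-TZVP. The blind forecast of 37.0 kcal/mol for the barrier in free energy (low modes after Grimme, 1 atm) above the separated molecules at ωB97M-V/def2-TZVP//B3LYP-D3(BJ)/def2-SVP in the gas phase came out 2.2 kcal/mol too high.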